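The forecaster thought of two very different bonds on seeing the structures. The step as drawn is `O=[S@:2]1[CH2:9][CH:5]=[CH:8][C@@H:1](C(F)(F)F)[O:3]1>>O=[S:2]=[O:3].FC(F)(F)/[CH:1]=[CH:8]/[CH:5]=[CH2:9]`.

What does the drawing hold? The reactant is a ring of six atoms: S2, C9, C5, C8, C1 and O3. S2 carries an oxygen outside the ring and is bound inside it to C9 and O3. C1 bears the trifluoromethyl group, C9 is a methylene end, and C5 and C8 share the double bond of the ring. On the right stand sulfur dioxide and a diene that keeps the trifluoromethyl group on C1. C9-S2 and C1-O3 break. C5-C8 drops to a single bond, C9-C5 and C8-C1 each rise to a double bond, and O3-S2 gains double-bond character. As drawn, from left to right, this step is a retro-hetero-Diels-Alder loss of sulfur dioxide from a sultine to a diene.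

How far should each breaking bond stretch? The forecaster reasoned that C9-S2 would be long and weak from the start, and that it should stretch a long way at the transition state. The forecaster reasoned that C1-O3 would be short and stronger, and that it would stretch less. The forecaster argued that the trifluoromethyl group on C1 should oppose partial positive character there, and that this bond should hold on longer. The sulfinyl oxygen was thought to ease the break at C9-S2 as the sulfur neared the geometry of sulfur dioxide.

How high should the barrier be? The products should gain conjugation in the diene and a very stable small molecule, and the entropy of fragmentation should help the free energy. The forecaster reasoned that the loss of sulfur dioxide should come easily on heating. The forecaster reasoned that the trifluoromethyl group should slow the carbon-oxygen cleavage somewhat. The forecaster judged the barrier from these two sides.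

What should the transition state look like? The forecaster concluded that it would be central, with both bonds stretched and the diene still unformed.

What form does the path take in the calculation? The path runs in one stage, and along the path C1-O3 and C9-S2 change together.

Where do the lengths land? The optimised structures have C9-S2 measuring 1.86 Å at the reactant end of the path and C9-S2 measuring 2.30 Å at the transition state. The forecast of 2.45 Å for C9-S2 came out 0.15 Å too long, which counts as a hit.

And the carbon-oxygen bond? The same structures have C1-O3 measuring 1.42 Å at the reactant end of the path and C1-O3 measuring 1.92 Å at the transition state. The forecast of 2.05 Å for C1-O3 came out 0.13 Å too long, which counts as a hit. But the guess that C1-O3 would stretch less than C9-S2 does not hold: C1-O3 lengthens slightly more.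

How far have the bonds changed at the saddle point? By bond order is meant the Wiberg bond order in the IAO basis, by charge the IAO charge, at B3LYP-D3(BJ)/def2-SVP. The bond order of C9-S2 at the transition state, 0.40, and that of C1-O3, 0.43, are about the same. Along the carbon chain the computed structure has a bond order of 1.38 for C9-C5 at the transition state, a bond order of 1.38 for C8-C1 and a bond order of 1.46 for C5-C8. Between oxygen and sulfur stands a bond order of 1.08 for O3-S2. C9-S2 has covered 54% of the way to its product bond order, and C1-O3 has covered 56% of the way to its product bond order. On average the two breaking bonds stand at 55% of their change in bond order. The blind forecast that the transition state would be central holds: the saddle point is central.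

How high is the climb, then? For the energies, the level is PBE0-D3(BJ)/def2-TZVP//B3LYP-D3(BJ)/def2-SVP in the gas phase and the energies are given in free energy (harmonic, 1 M), unless something else is named; a barrier is counted from the minimum at the reactant end of the path. The calculation sets the two ends of the path apart by a reaction energy of -0.1 kcal/mol in free energy (harmonic, 1 M) between the minima at the two ends of the path at PBE0-D3(BJ)/def2-TZVP//B3LYP-D3(BJ)/def2-SVP in the gas phase.

Does a continuum medium move the barrier? Going from the gas phase to the SMD (solvation model based on density) continuum model of acetonitrile at B3LYP-D3(BJ)/def2-SVP, in electronic energy, moves the barrier, counted from the reactant at its lowest located minimum, by 0.4 kcal/mol, which counts as about the same. Going from the gas phase to the SMD (solvation model based on density) continuum model of toluene at B3LYP-D3(BJ)/def2-SVP, in electronic energy, moves the barrier, counted from the reactant at its lowest located minimum, by 0.2 kcal/mol, which counts as about the same.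

Now the barrier itself, across five methods. With the saddle point and the minima on both sides kept as optimised at B3LYP-D3(BJ)/def2-SVP, the barrier in free energy (harmonic, 1 M) above the minimum at the reactant end of the path in the gas phase comes to 18.9 kcal/mol at B3LYP-D3(BJ)/def2-SVP, 24.0 kcal/mol at PBE0-D3(BJ)/def2-SVP, 22.8 kcal/mol at ωB97M-V/def2-TZVP, 23.3 kcal/mol at ωB97X-D/6-311+G(d,p) and 19.3 kcal/mol at PBE0-D3(BJ)/def2-TZVP. The blind forecast of 26.0 kcal/mol for the barrier in free energy (harmonic, 1 M) above the minimum at the reactant end of the path at PBE0-D3(BJ)/def2-TZVP//B3LYP-D3(BJ)/def2-SVP in the gas phase came out 6.7 kcal/mol too high.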